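In `Clc1ccccc1[S@:2]([S:5][CH3:9])=[O:1]>>[CH2:9]=[S:5].Clc1ccccc1[S:2][OH:1]`, one bond has to be made, H9-O1, and two have to be broken, H9-C9 and S5-S2. The step drawn here, read from left to right, is a syn elimination of a thiosulfinate over five centres, giving a thiocarbonyl compound and a sulfenic acid. The reactant, `[CH3:9][S:5][S@:2](=[O:1])c1ccccc1Cl`, is a thiosulfinate with two sulfur atoms joined to each other: S2 carries the oxygen O1 by a double bond and also an aromatic ring, and S5 carries the methyl carbon C9. That aromatic ring is a benzene ring with a chlorine atom on the carbon next to the one bonded to S2. S2 is a stereocentre as drawn, with its configuration specified in the reactant. C9 bears three hydrogens, and H9 is one of them. H9 passes from C9 to O1, and the five atoms H9, C9, S5, S2 and O1 make up the ring of the transition state. With S5-S2 gone, the two sulfur atoms stand in separate molecules. One product, `[CH2:9]=[S:5]`, is thioformaldehyde: C9 bears two hydrogens, and C9-S5 rises to a double bond. The other, `[OH:1][S:2]c1ccccc1Cl`, is the sulfenic acid, in which S2 holds the chlorinated aromatic ring and O1, S2-O1 drops to a single bond, and O1 carries the former H9 as a hydroxyl group. The geometries come from B3LYP-D3(BJ)/def2-SVP and stay the same at both levels; a reaction energy is the difference between the separate, relaxed molecules of the two sides; the comparison is of electronic energies in the gas phase. This step's reaction energy reads 19.9 kcal/mol at B3LYP-D3(BJ)/def2-SVP and 27.7 kcal/mol at B3LYP-D3(BJ)/def2-TZVP; the shift is +7.8 kcal/mol. In this class, with 83 steps counted, the same change of level shifts the reaction energy by +7.1 kcal/mol in the median, by +5.6 kcal/mol to +8.2 kcal/mol in eight of ten; this step is among those counted and lies inside that span. For a further step of this class, the estimate of the reaction energy at B3LYP-D3(BJ)/def2-TZVP is the value at B3LYP-D3(BJ)/def2-SVP plus 7.1 kcal/mol, with a margin of 1.5 kcal/mol (how far that span reaches from its median); such a margin covers the move from one level to the other and says nothing of the error left at the second. For this step the rule yields 19.9 kcal/mol plus 7.1 kcal/mol, that is 27.0 kcal/mol; the value computed at B3LYP-D3(BJ)/def2-TZVP is 27.7 kcal/mol, 0.7 kcal/mol away, inside the margin.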